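`CC(=O)N(C)[C:9](=[CH2:6])[N-:3][N+:8]#[C:4]c1ccccc1`

C4-C6 is the one bond to be made here, between the two ends of an open chain: `CC(=O)N(C)[C:9](=[CH2:6])[N-:3][N+:8]#[C:4]c1ccccc1>>CC(=O)N(C)[C:9]1=[N:3][N:8]=[C:4](c2ccccc2)[CH2:6]1`. As drawn, from left to right, this step is a 1,5-electrocyclisation of an N-vinyl nitrile imine. I read a scheme like this by marking the two atoms that have to meet, and here they are the chain ends C4 and C6. On the left stands a single open-chain molecule carrying a pair of formal charges: minus on N3, plus on N8. The chain runs from C6, a methylene end with two hydrogens, through C9, N3 and N8 to C4. C6 is double-bonded to C9, and N8 is triple-bonded to C4. C4 carries a phenyl ring, and C9 carries an amide nitrogen bearing a methyl and an acetyl group. On the right stands again a single molecule, a neutral five-membered ring with two adjacent nitrogens and three carbons. C4-C6 is the new bond that closes it. C9-C6 drops to a single bond, which leaves C6 as the saturated carbon of the ring. N3-C9 rises to a double bond. C4-N8 drops from a triple to a double bond. The formal charges on N3 and N8 are gone on the product side. No link between two atoms is cut outright, and no hydrogen changes its place. The two reaction energies told here are taken between the reactant and the product, each at its lowest located minimum, as the product side's energy less the reactant side's; energies, geometries and harmonic frequencies alike come from B3LYP-D3(BJ)/def2-SVP, gas phase; in this class one molecule becomes another; 298.15 K, every species an ideal gas at 1 atm. This step has an electronic reaction energy of -43.4 kcal/mol; in free energy it stands at -39.5 kcal/mol: a correction of +3.9 kcal/mol. The correction splits into +1.0 kcal/mol from zero-point energy and thermal enthalpy and +2.9 kcal/mol from the entropy term. Class aside, over 14,077 computed steps in which one molecule becomes another, none larger than 26 non-hydrogen atoms, the correction has a median of 0.0 kcal/mol, and four in five lie between -1.7 kcal/mol and +2.8 kcal/mol; a step of an unknown class can go by its electronic reaction energy alone, give or take 2.8 kcal/mol. Counting this class alone, 133 steps give a median correction of +3.5 kcal/mol, four in five between +2.4 kcal/mol and +4.0 kcal/mol; the step told here stands inside that range. On a further step of the class the estimate of the reaction energy in free energy is its electronic reaction energy plus 3.5 kcal/mol, give or take 1.1 kcal/mol, as far as that range reaches from the median; a margin here is on the correction alone, not on the reaction energy's own accuracy. On this step the coarser rule adds nothing: -43.4 kcal/mol against -39.5 kcal/mol computed, 3.9 kcal/mol apart, outside the coarser rule's margin of 2.8 kcal/mol. The class's rule on this step: -43.4 kcal/mol plus 3.5 kcal/mol gives -39.9 kcal/mol, 0.4 kcal/mol from the computed -39.5 kcal/mol, inside the class's margin of 1.1 kcal/mol; on this step the class's rule is the closer of the two. This step's electronic reaction energy is better taken from ωB97M-V/def2-TZVP, which on the same geometries gives -53.7 kcal/mol.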